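Bonds to make and break in `C[CH:7]([CH3:6])[S@:5](C)=[N:2]C(=O)c1ccccc1Cl>>C[CH:7]=[CH2:6].C[S:5][NH:2]C(=O)c1ccccc1Cl`: H6-N2 has to form, while H6-C6 and C7-S5 have to break. The step drawn here, read from left to right, is a syn elimination of a sulfilimine over five centres, the nitrogen taking the beta hydrogen, giving an alkene and a sulfenamide. Notes on the reactant first, `C[CH:7]([CH3:6])[S@:5](C)=[N:2]C(=O)c1ccccc1Cl`, one molecule built around sulfur. S5 bears three groups: a methyl group, the carbon C7, and N2 through a bond drawn double. S5 is also drawn with a defined configuration. C7 carries its own hydrogen, a methyl group, C6 and S5; the group on sulfur is an isopropyl group, and C6 is one of its two methyl carbons. H6 is one of the three hydrogens on C6. N2 has no hydrogen in the reactant. Besides S5 it bears a carbonyl carbon, part of a benzoyl group with chlorine on the ring carbon next to the one holding the carbonyl. Walking from N2 through S5, C7 and C6 reaches H6. The products are two molecules. C6-C7 rises to a double bond in propene, `[CH2:6]=[CH:7]C`, where C6 is a methylene end and C7 bears its hydrogen and the methyl group. The other product, `C[S:5][NH:2]C(=O)c1ccccc1Cl`, has the new H6-N2 bond: N2 now bears the former H6, the acyl group and S5, and S5 bears just the methyl group and N2, through a bond drawn single. The two barriers told here count from the reactant at its lowest located minimum; in this class one molecule passes through the saddle point; all at B3LYP-D3(BJ)/def2-SVP in the gas phase, the geometries and harmonic frequencies too. Zero-point energy is what a molecule's vibrations keep at absolute zero; a barrier takes in its change from starting point to saddle point. A correction of -4.0 kcal/mol leads from this step's barrier of 22.9 kcal/mol in electronic energy to 18.9 kcal/mol with zero-point energy. 95 steps of the class are counted: their median correction is -3.7 kcal/mol, and four of five run from -3.9 kcal/mol to -3.5 kcal/mol; this step's correction lies under that range. With 3.7 kcal/mol taken off, the electronic barrier met the barrier with zero-point energy within 0.2 kcal/mol in at least four of five counted steps; the same serves for a further step of the class. Checked on this step itself: 19.2 kcal/mol from the rule, 18.9 kcal/mol from the calculation, a distance of 0.3 kcal/mol, outside the margin.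

How often such an estimate holds was counted on some computed cases of the class; for further cases it may hold less often.

B3LYP-D3(BJ)/def2-SVP puts this step's electronic barrier too low: on the same geometries ωB97M-V/def2-TZVP gives 33.1 kcal/mol.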